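A: Look at the phenyl member as drawn, `CC(=O)[C@@H:1]([CH2:9]c1ccccc1)[O:7][CH:4]=[O:5]`. C1 carries the acetyl group and the formate oxygen O7. Its neighbour C9 carries the phenyl group and the hydrogen H9.

B: And what happens to those atoms?

A: The step is `CC(=O)[C@@H:1]([CH2:9]c1ccccc1)[O:7][CH:4]=[O:5]>>CC(=O)/[CH:1]=[CH:9]\c1ccccc1.[O:7]=[CH:4][OH:5]`. H9-C9 breaks and H9-O5 forms. C1-O7 breaks as well. C9-C1 rises to a double bond, O7-C4 rises to a double bond and C4-O5 drops to a single bond. At the transition state the reacting atoms form a ring of six atoms.

B: What is the other member?

A: It is `CC(=O)[C@@H:1]([CH2:9]C(C)C)[O:7][CH:4]=[O:5]`, with an isopropyl group on C9 in place of the phenyl group. The change therefore sits directly on an atom that loses a bond.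

B: What would one expect from the structures alone?

A: The forecaster reasoned that a phenyl ring on C9 would stabilise the developing double bond by conjugation. It expected the isopropyl group to offer only weak help. The forecaster reasoned that the conjugated phenyl product should give a stronger pull and that part of it would be felt at the transition state. The phenyl member should therefore have the lower barrier, and the forecaster guessed a definite gap between the two.

B: Energies are given in electronic energy at ωB97M-V/def2-TZVP//B3LYP-D3(BJ)/def2-SVP in the gas phase and a barrier is counted from the reactant at its lowest located minimum, unless something else is named. On the order of the two members, the blind forecast that the phenyl member would have the lower barrier does not hold: the barrier in electronic energy above the reactant at its lowest located minimum at ωB97M-V/def2-TZVP//B3LYP-D3(BJ)/def2-SVP in the gas phase for the phenyl member, 57.5 kcal/mol, is higher than that for the isopropyl member, 54.6 kcal/mol. The blind forecast of 3.0 kcal/mol for the gap by which the phenyl member would lie below the other, both barriers taken in electronic energy above the reactant at its lowest located minimum at ωB97M-V/def2-TZVP//B3LYP-D3(BJ)/def2-SVP in the gas phase, came out 5.9 kcal/mol too large.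

A: Set side by side, the barrier in electronic energy above the reactant at its lowest located minimum at ωB97M-V/def2-TZVP//B3LYP-D3(BJ)/def2-SVP in the gas phase of the phenyl member lies 2.9 kcal/mol above that of the isopropyl member. For the transition states, the bond orders are of Wiberg's kind, in the IAO basis and the charges are IAO charges, at B3LYP-D3(BJ)/def2-SVP.

B: Start at C9, where the group sits. How far has H9-C9 come in each member, and what of H9-O5, C1-O7 and the charges?

A: The two members are about the same in the share of its change in bond order that H9-O5 has made, the share of its change in bond order that H9-C9 has made, the share of its change in bond order that C1-O7 has made, the charge on H9, the charge on C9, the charge on C1, the charge on O7 and the charge on O5, all at the transition state.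

B: Within the phenyl member, how do the bonds to O7 and O5 compare?

A: At the transition state of the phenyl member, C1-O7 is further along than H9-O5.

B: Where does the saddle point stand on the path?

A: The transition state is central in both members.

B: And where does the step end?

A: The reaction energy in electronic energy between the separate, relaxed molecules of the two sides at ωB97M-V/def2-TZVP//B3LYP-D3(BJ)/def2-SVP in the gas phase for the isopropyl member, 16.4 kcal/mol, is lower than that for the phenyl member, 19.3 kcal/mol.

B: What do the barriers look like with the functional used for the geometries?

A: The barrier in electronic energy above the reactant at its lowest located minimum at B3LYP-D3(BJ)/def2-SVP in the gas phase for the isopropyl member, 48.4 kcal/mol, is lower than that for the phenyl member, 51.1 kcal/mol.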